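How far along its path does the saddle point of this step lie, and where does that place stand among the steps of its class?

In the reaction `CO[C:6]1=[CH:8][C:5](=O)[C@@H:9]1C1CC1>>CO/[C:6]([CH:8]=[C:5]=O)=[CH:9]\C1CC1`, a methoxy group sits on C6 and a cyclopropyl group sits on C9. C9 also carries one hydrogen, and C8 carries one hydrogen and no other group. C5 carries the ketone oxygen. The reactant `CO[C:6]1=[CH:8][C:5](=O)[C@@H:9]1C1CC1` is a four-membered carbon ring with a ketone in it and one double bond in the ring. Its ring runs from C5 through C8 to C6, on to C9 and back to C5. C6 and C8 are the two ends of the ring double bond, so the methoxy group stands on an alkene carbon. C8 lies between that double bond and the ketone carbon C5. C9 is the one saturated carbon of the ring, a stereocentre as drawn, and it lies between C5 and C6. The product `CO/[C:6]([CH:8]=[C:5]=O)=[CH:9]\C1CC1` has an open chain in place of that ring. Read from the oxygen end, the chain goes through C5, C8 and C6 to C9. C5 is double-bonded to the oxygen and to C8, C8 is single-bonded to C6, and C6 is double-bonded to C9. The methoxy group stands on C6 of this chain, and the cyclopropyl group stands on its end carbon C9.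

The step drawn here, read from left to right, is an electrocyclic ring opening of a cyclobutenone to a vinylketene.

Between the two drawings one bond is broken and none is made: C5-C9 breaks, and that opens the ring. Three further bonds change their order. C5-C8 rises to a double bond, and with the oxygen on C5 this gives the ketene unit of the product. C6-C9 rises to a double bond. C8-C6 drops to a single bond. All of these changes lie among C5, C6, C8 and C9. The methoxy group stays on C6 and the cyclopropyl group stays on C9, and the bonds that attach them stand on neither side as changed. The question now comes down to one bond on the path between the two drawings: how far has C5-C9 come at the saddle point?

How far a bond has come means the share that it has made of its change in Wiberg bond order between the path's two ends; energies are electronic, at B3LYP-D3(BJ)/def2-SVP, in the gas phase, counted from the minimum at the reactant end of the path. 22.6 kcal/mol up to the saddle point, +4.6 kcal/mol from end to end of the path. The saddle point has C5-C9 at 2.14 Å (bond order 0.40). There the breaking bond has come 58% of its way; in its class, 632 steps computed alike, the median is 59% and eight of ten lie between 56% and 63%: this step lies inside that span. Cut in two at their median reaction energy, -1.5 kcal/mol, these steps part so: the half with the lower reaction energies has its saddle points at a median of 58%, the other half at 60%: in this class the bonds have come less far at the saddle points of the steps with the lower reaction energies; this step is of the half with the higher reaction energies. Beside two other classes computed alike, from the most downhill on, each with its median reaction energy and the median of how far the bonds have come at its saddle points: 258 steps of the kind a 1,3-dipolar cycloaddition of an azomethine ylide to an alkene: -43.0 kcal/mol, 27%; 251 steps of the kind a [2+2] cycloaddition of two ketenes to a 4-alkylidene beta-lactone (the diketene type): -30.8 kcal/mol, 33%; this step's own class, 632 steps: -1.5 kcal/mol, 59%. Within 4 points of the median of this step's class: there lie eight of ten or more of its steps, and so much a next step of the class has to allow for; less far the lower that next step's reaction energy.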